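`C/[N:3]=[CH:1]/[CH:8]=[C:6](/c1ccco1)[O:4][SiH:7](C)C`

Take the bonds to be made and broken, N3-Si7 and O4-Si7, and find them in this reaction: `C/[N:3]=[CH:1]/[CH:8]=[C:6](/c1ccco1)[O:4][SiH:7](C)C>>C[N:3](/[CH:1]=[CH:8]\[C:6](c1ccco1)=[O:4])[SiH:7](C)C`.

The step drawn here, read from left to right, is a 1,5-shift of a silyl group from oxygen to nitrogen.

What are you looking at on the left? One neutral molecule, with an open chain running from N3 through C1, C8 and C6 to O4. N3 carries a methyl group and is double-bonded to C1, so that end of the chain is an imine. C1 carries one hydrogen and has a single bond to C8. C8 also carries one hydrogen and is double-bonded to C6. And C6? It is bonded to C8, to O4 and to a furan ring, through the ring carbon next to the ring oxygen. That ring has five atoms, four carbons and one oxygen. None of its bonds is among the bonds that change. O4 has a single bond to C6 and a single bond to Si7. What does silicon carry? Si7 bears one hydrogen and two methyl groups, and all three stay on it from left to right.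

Now the changes, all in the one step drawn. At one end of the chain, O4-Si7 breaks. At the other end, N3-Si7 forms. What happens to the bonds in between? N3-C1 drops to a single bond. C1-C8 rises to a double bond. C8-C6 drops to a single bond. C6-O4 rises to a double bond.

What is new on the right? N3 now has three single bonds, to its methyl group, to C1 and to Si7. C1 and C8 share the new double bond, and C6 is a ketone carbon between C8 and the furan ring, with O4 as its carbonyl oxygen. Count the atoms on both sides and you find the same set: the product is an isomer of the reactant.

Both barriers count from the reactant at its lowest located minimum, at B3LYP-D3(BJ)/def2-SVP, with geometries and harmonic frequencies of that level, as an ideal gas at 298.15 K and 1 atm; in this class one molecule passes through the saddle point. From electronic to Gibbs free energy a barrier adds three changes: zero-point energy, thermal enthalpy, and entropy times minus the temperature. In electronic energy 5.8 kcal/mol, in free energy 8.1 kcal/mol: this reaction's correction comes to +2.3 kcal/mol. By itself the entropy term is +2.5 kcal/mol: on one molecule's way to the saddle point, translation and nearly all rotation stay as they were. 46 reactions of the class are counted: their median correction is +2.3 kcal/mol, and four of five run from +1.7 kcal/mol to +3.6 kcal/mol; here it lies inside that range. Among these reactions a correction of +2.3 kcal/mol brought the electronic barrier to the one in free energy, within a margin of 1.3 kcal/mol, in at least four cases in five. Here: 5.8 kcal/mol plus 2.3 kcal/mol makes 8.1 kcal/mol, against 8.1 kcal/mol computed: 0.0 kcal/mol apart, inside the margin.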